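The sulfine `Brc1ccc(/[CH:7]=[S+:2]/[O-:5])cc1` carries a bromophenyl group on C7, and C7 is joined to S2, which bears O5. Formal charges stand on S2 (positive) and O5 (negative). The alkene `CS[CH:1]=[CH2:9]` carries a methylthio group on C1, and its other carbon, C9, is a methylene end. The step as drawn is `Brc1ccc(/[CH:7]=[S+:2]/[O-:5])cc1.CS[CH:1]=[CH2:9]>>CS[C@H:1]1[C@@H:7](c2ccc(Br)cc2)[S:2][O:5][CH2:9]1`. The step drawn here, read from left to right, is a 1,3-dipolar cycloaddition of a sulfine (a thiocarbonyl oxide) to an alkene. C7-C1 and O5-C9 are the new bonds, and they close a five-membered ring of C1, C7, S2, O5 and C9. C7-S2 drops to a single bond, and so does C1-C9.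

What might the structures say about the energy? The forecaster reasoned that the methylthio group would push density toward C9 and make the alkene a good nucleophile. It reasoned that the bromophenyl group should lower the frontier orbital of the dipole and favor that partner. It also thought that aryl conjugation would be partly lost at the transition state and that this would cost a little. A soft, polarizable dipole should pass through a fairly early transition state, and the forecaster inferred its barrier from that. The forecaster reasoned that trading two pi bonds for two sigma bonds should release energy. It thought that the weak sulfur-oxygen bond and the lost aryl conjugation would temper that release.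

How high is the saddle point? Unless something else is named, an energy here is an electronic energy at ωB97M-V/def2-TZVP on geometries from B3LYP-D3(BJ)/def2-SVP in the gas phase, and a barrier is counted from the separated molecules. On that footing the climb comes out as a barrier of 17.7 kcal/mol in electronic energy above the separated molecules at ωB97M-V/def2-TZVP//B3LYP-D3(BJ)/def2-SVP in the gas phase. The blind forecast of 12.0 kcal/mol for the barrier in electronic energy above the separated molecules at ωB97M-V/def2-TZVP//B3LYP-D3(BJ)/def2-SVP in the gas phase was 5.7 kcal/mol too low.

Which number belongs to which kind of energy? Zero-point energy brings a barrier of 19.4 kcal/mol in electronic energy with zero-point energy above the separated molecules at ωB97M-V/def2-TZVP//B3LYP-D3(BJ)/def2-SVP in the gas phase. Enthalpy comes next, with a barrier of 18.5 kcal/mol in enthalpy above the separated molecules at ωB97M-V/def2-TZVP//B3LYP-D3(BJ)/def2-SVP in the gas phase. The step of the free energy shows a barrier of 33.8 kcal/mol in free energy (harmonic, 1 atm) above the separated molecules at ωB97M-V/def2-TZVP//B3LYP-D3(BJ)/def2-SVP in the gas phase. The treatment of the low modes gives a barrier of 33.8 kcal/mol in free energy (low modes after Grimme, 1 atm) above the separated molecules at ωB97M-V/def2-TZVP//B3LYP-D3(BJ)/def2-SVP in the gas phase. The standard state of a free energy names the pressure or concentration at which each species is counted, and a dissolved species is counted by its concentration. The calculation then has a barrier of 31.9 kcal/mol in free energy (harmonic, 1 M) above the separated molecules at ωB97M-V/def2-TZVP//B3LYP-D3(BJ)/def2-SVP in the gas phase. With both choices made, the step shows a barrier of 31.9 kcal/mol in free energy (low modes after Grimme, 1 M) above the separated molecules at ωB97M-V/def2-TZVP//B3LYP-D3(BJ)/def2-SVP in the gas phase.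

From where is the climb counted? The other starting point is the complex that the two partners form, the minimum at the reactant end of the path. From there the calculation has a barrier of 24.6 kcal/mol in electronic energy above the complex of the two partners at ωB97M-V/def2-TZVP//B3LYP-D3(BJ)/def2-SVP in the gas phase. The same saddle point shows a barrier of 26.9 kcal/mol in free energy (low modes after Grimme, 1 M) above the complex of the two partners at ωB97M-V/def2-TZVP//B3LYP-D3(BJ)/def2-SVP in the gas phase.

Where does the step lead? The step shows a reaction energy of -29.4 kcal/mol in electronic energy between the minima at the two ends of the path at B3LYP-D3(BJ)/def2-SVP in the gas phase. The calculation also has a reaction energy of -27.1 kcal/mol in electronic energy between the minima at the two ends of the path at ωB97M-V/def2-TZVP//B3LYP-D3(BJ)/def2-SVP in the gas phase. The two sides show a reaction energy of -34.1 kcal/mol in electronic energy between the separate, relaxed molecules of the two sides at ωB97M-V/def2-TZVP//B3LYP-D3(BJ)/def2-SVP in the gas phase. The blind forecast of -31.0 kcal/mol for the reaction energy in electronic energy between the separate, relaxed molecules of the two sides at ωB97M-V/def2-TZVP//B3LYP-D3(BJ)/def2-SVP in the gas phase was 3.1 kcal/mol too high.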